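The bonds to make and break can be read off `c1coc(/[CH:7]=[CH:2]/[O:8][CH2:5][C:3]#[CH:6])c1>>c1coc([C@@H:7]([CH:6]=[C:3]=[CH2:5])[CH:2]=[O:8])c1`: C7-C6 forms and O8-C5 breaks. As drawn, from left to right, this step is a propargyl Claisen-type [3,3]-sigmatropic rearrangement to an allene. The reactant is a propargyl enol ether with a furan ring on one end of its alkene. That alkene lies between C7 and C2: C7 carries the furan ring and one hydrogen, while C2 carries O8 and one hydrogen. O8 is bonded to the methylene carbon C5, and C5 is joined to C3 of a terminal alkyne, whose other carbon, C6, bears one hydrogen. At the saddle point the reacting atoms C7, C2, O8, C5, C3 and C6 form a ring of six atoms. In the same step, C7-C2 drops to a single bond, C2-O8 rises to a double bond, C5-C3 rises to a double bond and C3-C6 drops to a double bond. The product has a new aldehyde group at C2 and a new allene running from C6 through C3 to a terminal methylene at C5, and C7 is now a stereocentre bearing hydrogen, the furan ring, C2 and C6. In this class one molecule passes through the saddle point; level, geometries and harmonic frequencies: B3LYP-D3(BJ)/def2-SVP, gas phase; both barriers count from the reactant at its lowest located minimum. Zero-point energy is what a molecule's vibrations keep at absolute zero; a barrier takes in its change from starting point to saddle point. With zero-point energy the barrier of this step reads 25.2 kcal/mol, in electronic energy 27.4 kcal/mol: they differ by the correction, -2.2 kcal/mol. Four in five of 195 counted steps of the class show a correction from -2.1 kcal/mol to -1.1 kcal/mol, median -1.8 kcal/mol; this step's correction lies under that range. An estimate for a further step of the class: its electronic barrier with 1.8 kcal/mol taken off, give or take 0.7 kcal/mol; at least four counted steps in five bear that out. Checked on this step itself: 25.6 kcal/mol from the rule, 25.2 kcal/mol from the calculation, a distance of 0.4 kcal/mol, inside the margin; the margin is the greater distance from the median to an end of the range, so a step past the end nearer the median may still fall inside it.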